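Bonds to make, reading off `COC(=O)N[C:7](COC/[CH:9]=[CH:5]/[CH:4]=[CH2:8])=[CH2:2]>>COC(=O)N[C@:7]12COC[C@@H:9]1[CH:5]=[CH:4][CH2:8][CH2:2]2`: C8-C2 and C9-C7, two new carbon-carbon single bonds. Nothing on the list breaks outright.

As drawn, from left to right, this step is an intramolecular Diels-Alder reaction.

Now what the reactant, `[CH2:8]=[CH:4]/[CH:5]=[CH:9]/COC[C:7](=[CH2:2])NC(=O)OC`, actually is. It's one open chain with no ring anywhere. One end is a diene of four carbons in a row, C9, C5, C4 and C8, drawn with double bonds at C5-C9 and C8-C4 and a single bond at C4-C5. The other reacting unit is the double bond C2-C7. C2 is a bare methylene end with two hydrogens. C7 has no hydrogen: it bears a nitrogen, and that nitrogen carries one hydrogen and a methoxycarbonyl group. C7 also bears a methylene carbon, which leads on to an ether oxygen and a second methylene carbon, and that second one sits on C9. The link between C7 and C9 is three atoms long: carbon, oxygen, carbon. C9 bears this link and one hydrogen, C5 and C4 bear one hydrogen each, and C8 is the other methylene end, with two hydrogens.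

Order changes in the same step: C8-C4 drops to a single bond, C5-C9 drops to a single bond, C2-C7 drops to a single bond, and C4-C5 rises to a double bond.

New in the product, `COC(=O)N[C@@:7]12[CH2:2][CH2:8][CH:4]=[CH:5][C@H:9]1COC2`: a six-membered carbon ring of C7, C9, C5, C4, C8 and C2, whose one double bond is C4-C5, and a five-membered ring of C7, C9, the two methylene carbons and the oxygen. The two rings share C9-C7. C7 now bears four non-hydrogen neighbours, the nitrogen among them, and both C7 and C9 are drawn as stereocentres.

Both barriers count from the reactant at its lowest located minimum, at B3LYP-D3(BJ)/def2-SVP, with geometries and harmonic frequencies of that level, as an ideal gas at 298.15 K and 1 atm; in this class one molecule passes through the saddle point. The Gibbs free energy of activation is the electronic barrier plus the changes in zero-point energy and thermal enthalpy, plus the entropy term, which is minus the temperature times the change in entropy. 21.5 kcal/mol in electronic energy, 25.7 kcal/mol in free energy: a correction of +4.2 kcal/mol. By itself the entropy term is +4.7 kcal/mol: on one molecule's way to the saddle point, translation and nearly all rotation stay as they were. In the 338 reactions counted for this class the median correction is +4.1 kcal/mol, four in five from +2.8 kcal/mol to +5.1 kcal/mol; here it lies inside that range. Adding 4.1 kcal/mol to the electronic barrier of each of these reactions gave the one in free energy to within 1.3 kcal/mol in at least four cases in five: the margin to keep. 21.5 kcal/mol plus 4.1 kcal/mol makes 25.6 kcal/mol; computed: 25.7 kcal/mol; the gap, 0.1 kcal/mol, lies inside the margin.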